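What does the drawing itself show? `C[C:7]([CH3:6])=[C:1](C)/[CH:5]=[N:8]/c1ccccc1Cl>>C[C:7](=[CH2:6])/[C:1](C)=[CH:5]\[NH:8]c1ccccc1Cl`. C7 carries two methyl groups, and one of them is C6, which holds H6. Its neighbour C1 carries a third methyl group and is joined to C5. C5 is double-bonded to N8, and N8 bears a benzene ring with chlorine on the ring carbon next to the point of attachment.

As drawn, from left to right, this step is a [1,5] sigmatropic shift of hydrogen from a methyl group, cis to the imine carbon and facing the lone pair of nitrogen, to the nitrogen of a 1-azadiene, giving a dienamine.

Which bonds must change? H6-N8 forms and H6-C6 breaks. C6-C7 rises to a double bond, C7-C1 drops to a single bond, C1-C5 rises to a double bond and C5-N8 drops to a single bond.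

What would one expect from these structures alone? The forecaster reasoned that a carbon-hydrogen bond would have to stretch far before the new bond could compensate. The forecaster argued that nitrogen would form a stronger and more polar bond. The barrier should then sit somewhat below that of an all-carbon shift. The forecaster mistakenly judged the methyl hydrogen, which is in fact allylic, to be unactivated. It thought the chlorinated ring would pull the nitrogen lone pair away and weaken its help. The forecaster concluded that the barrier would stay high. The forecaster assumed that bond breaking at C6 and bond making at N8 would happen together in the same motion. It expected no intermediate and a path in a single stage. The hydrogen should sit roughly midway, in a central transition state.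

Now the calculation must speak, and energies are given in electronic energy at B3LYP-D3(BJ)/def2-SVP in the gas phase and a barrier is counted from the minimum at the reactant end of the path, unless something else is named. Throughout, the bond orders are of Wiberg's kind, in the IAO basis.

Does H6 stop anywhere on its way from C6 to N8? The blind forecast that the path would run in one stage holds: along the path the bonds change in one stage.

Where does the transition state lie? The transition state comes at 50% of the stretch of the path in which the bonds change. Now the two bonds to H6 at that place: once 50% of the stretch of the path in which the bonds change lies behind, the electronic energy at B3LYP-D3(BJ)/def2-SVP in the gas phase has come to 23.7 kcal/mol above the minimum at the reactant end of the path; H6-N8 measures 1.34 Å (bond order 0.42), H6-C6 measures 1.38 Å (0.45).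

How high is the climb, really? The calculation returns a barrier that comes to 28.1 kcal/mol in electronic energy above the minimum at the reactant end of the path at ωB97M-V/def2-TZVP//B3LYP-D3(BJ)/def2-SVP in the gas phase. Beside it stands a barrier that comes to 23.7 kcal/mol in electronic energy above the minimum at the reactant end of the path at B3LYP-D3(BJ)/def2-SVP in the gas phase. The blind forecast of 33.0 kcal/mol for the barrier in electronic energy above the minimum at the reactant end of the path at B3LYP-D3(BJ)/def2-SVP in the gas phase turned out 9.3 kcal/mol too high.

On the position of the saddle point, the blind forecast that the transition state would be central holds: early or late is judged here by the bond orders: on average the two forming and breaking bonds have come 51% of their way at the transition state (early under 40%, late over 60%), which makes it central; the place on the way, in per cent of the stretch, is a second measure.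

The sequence: the blind forecast that the two bonds would change together along the path is left without a verdict here.

How firmly does N8 hold H6 further along? Once 96% of the stretch of the path in which the bonds change lies behind, the electronic energy at B3LYP-D3(BJ)/def2-SVP in the gas phase has come to 6.5 kcal/mol above the minimum at the reactant end of the path; H6-N8 measures 1.02 Å (bond order 0.80), H6-C6 measures 1.88 Å (0.06).

From the point at 96% of that stretch the energy has 8.2 kcal/mol yet to fall to the minimum at the product end of the path. The calculation records a reaction energy that comes to -1.7 kcal/mol in electronic energy between the minima at the two ends of the path at B3LYP-D3(BJ)/def2-SVP in the gas phase.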